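`COC(=O)C[N:3]=[N+:4]=[N-:2].CN(C)[CH:6]=[CH2:9]`

I begin with the ends that must react. N3 carries a methylene, and that methylene bears the ester group. C6 carries the dimethylamino group, and C9 is a bare methylene end. N2 is the terminal nitrogen of the azide, and N4 is the central one. The step as drawn is `COC(=O)C[N:3]=[N+:4]=[N-:2].CN(C)[CH:6]=[CH2:9]>>COC(=O)C[N:3]1[N:4]=[N:2][CH2:9][C@@H:6]1N(C)C`. The step drawn here, read from left to right, is a 1,3-dipolar cycloaddition of an azide to an alkene. N3-C6 and N2-C9 form, and a five-membered ring closes. C6-C9 drops to a single bond, and so does N3-N4.

What comes next is the height of the barrier. The forecaster reasoned that the dimethylamino group would make the alkene electron rich and that the ester group would lower the empty orbital of the azide. That match should put the barrier under that of an unactivated alkene with an alkyl azide. The forecaster reasoned that lost enamine conjugation and entropic tightening would still demand a real activation. In the forecaster's view two pi bonds would go and two sigma bonds would come, in a strongly downhill trade. It expected the lost delocalisation of both partners to temper that only slightly.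

Now I need a number. Energies are given in electronic energy at ωB97M-V/def2-TZVP//B3LYP-D3(BJ)/def2-SVP in the gas phase and a barrier is counted from the separated molecules, unless something else is named. For this saddle point the calculation finds a barrier that comes to 13.3 kcal/mol in electronic energy above the separated molecules at ωB97M-V/def2-TZVP//B3LYP-D3(BJ)/def2-SVP in the gas phase. The blind forecast of 15.0 kcal/mol for the barrier in electronic energy above the separated molecules at ωB97M-V/def2-TZVP//B3LYP-D3(BJ)/def2-SVP in the gas phase was 1.7 kcal/mol too high, which counts as a hit.

I keep the saddle point and change the kind of energy, one step at a time. Next comes a barrier that comes to 14.5 kcal/mol in electronic energy with zero-point energy above the separated molecules at ωB97M-V/def2-TZVP//B3LYP-D3(BJ)/def2-SVP in the gas phase. Enthalpy gives a barrier that comes to 14.0 kcal/mol in enthalpy above the separated molecules at ωB97M-V/def2-TZVP//B3LYP-D3(BJ)/def2-SVP in the gas phase. The harmonic free energy gives a barrier that comes to 27.0 kcal/mol in free energy (harmonic, 1 atm) above the separated molecules at ωB97M-V/def2-TZVP//B3LYP-D3(BJ)/def2-SVP in the gas phase. Low modes after Grimme means that each vibration's entropy lies between that of a harmonic oscillator and that of a free rotor, the softer vibrations closer to the rotor, while zero-point energy and enthalpy stay harmonic. That treatment gives a barrier that comes to 27.9 kcal/mol in free energy (low modes after Grimme, 1 atm) above the separated molecules at ωB97M-V/def2-TZVP//B3LYP-D3(BJ)/def2-SVP in the gas phase. Now I switch the standard state. The harmonic treatment there gives a barrier that comes to 25.1 kcal/mol in free energy (harmonic, 1 M) above the separated molecules at ωB97M-V/def2-TZVP//B3LYP-D3(BJ)/def2-SVP in the gas phase. The Grimme treatment there gives a barrier that comes to 26.0 kcal/mol in free energy (low modes after Grimme, 1 M) above the separated molecules at ωB97M-V/def2-TZVP//B3LYP-D3(BJ)/def2-SVP in the gas phase.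

Now the zero. The path starts at a complex of the two partners, so I count from there. That count gives a barrier that comes to 17.5 kcal/mol in electronic energy above the complex of the two partners at ωB97M-V/def2-TZVP//B3LYP-D3(BJ)/def2-SVP in the gas phase. The harmonic free energy from this complex gives a barrier that comes to 21.0 kcal/mol in free energy (harmonic, 1 atm) above the complex of the two partners at ωB97M-V/def2-TZVP//B3LYP-D3(BJ)/def2-SVP in the gas phase. The Grimme treatment from it gives a barrier that comes to 19.7 kcal/mol in free energy (low modes after Grimme, 1 M) above the complex of the two partners at ωB97M-V/def2-TZVP//B3LYP-D3(BJ)/def2-SVP in the gas phase. Counted from the complex of the two partners the barrier in electronic energy at B3LYP-D3(BJ)/def2-SVP in the gas phase is 6.1 kcal/mol higher than counted from the separated molecules. One caution: in a basis of this size each partner borrows the other's basis functions once the two are close, which lowers the complex and the transition state by a few kcal/mol against the separated molecules (basis-set superposition).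

Last, where the step leads. The step has a reaction energy that comes to -30.7 kcal/mol in electronic energy between the separate, relaxed molecules of the two sides at ωB97M-V/def2-TZVP//B3LYP-D3(BJ)/def2-SVP in the gas phase. The blind forecast of -33.0 kcal/mol for the reaction energy in electronic energy between the separate, relaxed molecules of the two sides at ωB97M-V/def2-TZVP//B3LYP-D3(BJ)/def2-SVP in the gas phase was 2.3 kcal/mol too low. The path has a reaction energy that comes to -23.7 kcal/mol in electronic energy between the minima at the two ends of the path at ωB97M-V/def2-TZVP//B3LYP-D3(BJ)/def2-SVP in the gas phase. The calculation gives a reaction energy that comes to -19.4 kcal/mol in electronic energy between the minima at the two ends of the path at B3LYP-D3(BJ)/def2-SVP in the gas phase.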